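The bonds to be made and broken are read from the drawn reaction, `C[C:3](=[CH2:5])[CH-:4][N+:6](C1CCCC1)=[CH2:1]>>C[C:3]1=[CH:4][N:6](C2CCCC2)[CH2:1][CH2:5]1`, and the one that has to be made is C1-C5. The step drawn here, read from left to right, is a 1,5-electrocyclisation of a C-vinyl azomethine ylide. The reactant is an open chain of five atoms, C5, C3, C4, N6 and C1, with two formal charges: a negative one on C4 and a positive one on N6. Its two drawn double bonds lie at the ends of the chain, C3-C5 on one side and N6-C1 on the other. C1 and C5 are each a methylene end. C3 bears a methyl group, C4 one hydrogen and N6 a cyclopentyl group. The product is a neutral molecule built on a five-membered ring of four carbons and one nitrogen. C1-C5 closes that ring by joining the two ends of the chain, and the drawing shows no bond broken outright. C3-C5 drops to a single bond, N6-C1 drops to a single bond, and C4-C3 rises to a double bond, the one double bond of the ring. N6 carries three single bonds and no formal charge. C1 and C5 stand next to each other in the ring as two methylene groups. The geometries come from B3LYP-D3(BJ)/def2-SVP and stay the same at both levels; each reaction energy is taken between the reactant and the product, each at its lowest located minimum; the comparison is of electronic energies in the gas phase. This step's reaction energy is -38.5 kcal/mol at B3LYP-D3(BJ)/def2-SVP and -35.3 kcal/mol at B3LYP-D3(BJ)/def2-TZVP, a shift of +3.2 kcal/mol. In this class, with 124 steps counted, shifts run from +2.3 kcal/mol to +3.9 kcal/mol in eight cases of ten, with a median of +2.9 kcal/mol; this step is among those counted and lies inside that span. On a further step of the class, add 2.9 kcal/mol to the value at B3LYP-D3(BJ)/def2-SVP, and the result estimates that step's reaction energy at B3LYP-D3(BJ)/def2-TZVP, give or take 1.0 kcal/mol (how far that span reaches from its median); that margin is on the change of level alone. For this step the rule yields -38.5 kcal/mol plus 2.9 kcal/mol, that is -35.6 kcal/mol; the calculation at B3LYP-D3(BJ)/def2-TZVP has -35.3 kcal/mol, a gap of 0.3 kcal/mol, inside the margin.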